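`CC(C)O[C:1](=[O:2])[CH:6]=[C:7]=[O:9].FC(F)(F)[C:5]#[CH:8]`

What does the group on C1 change in this ring closure? I take the isopropoxy member, `CC(C)O[C:1](=[O:2])[CH:6]=[C:7]=[O:9].FC(F)(F)[C:5]#[CH:8]>>CC(C)O[c:1]1[o:2][cH:8][c:5](C(F)(F)F)[c:7](=[O:9])[cH:6]1`, and beside it the methyl member, `C[C:1](=[O:2])[CH:6]=[C:7]=[O:9].FC(F)(F)[C:5]#[CH:8]>>C[c:1]1[o:2][cH:8][c:5](C(F)(F)F)[c:7](=[O:9])[cH:6]1`. I read the drawings atom by atom. The partner `[CH:8]#[C:5]C(F)(F)F` is the same in both. In the isopropoxy reactant `CC(C)O[C:1](=[O:2])[CH:6]=[C:7]=[O:9]`, C1 carries O2 and is bonded to C6, and C6 is bonded to C7, which carries O9. Two bonds must form: O2-C8 and C7-C5. The product `CC(C)O[c:1]1[cH:6][c:7](=[O:9])[c:5](C(F)(F)F)[cH:8][o:2]1` holds a six-membered ring. C1-C6 gains double-bond character. O2-C1 drops to a single bond, C6-C7 drops to a single bond, and C5-C8 drops from a triple to a double bond.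

The varied group stands on C1. C1 forms no new bond of its own. It is bonded to O2, the atom that takes up C8. C6 lies between C1 and C7. That leaves me three questions. How high is the barrier in each member? What happens at each of the two new bonds? Where does each reaction end?

I start with the barrier. Barriers are counted from the separated molecules; unless something else is named they are given in electronic energy, in the gas phase, at ωB97M-V/def2-TZVP//B3LYP-D3(BJ)/def2-SVP. For this pair, going from the methyl member to the isopropoxy member raises the barrier in electronic energy above the separated molecules at ωB97M-V/def2-TZVP//B3LYP-D3(BJ)/def2-SVP in the gas phase by 3.2 kcal/mol, from 21.4 kcal/mol to 24.6 kcal/mol.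

Now I look inside each transition state. The charges are IAO charges and the bond orders are of Wiberg's kind, in the IAO basis, at B3LYP-D3(BJ)/def2-SVP. I begin at O2, the atom bonded to C1, and O2-C8 is the bond to ask about. The two members are about the same in the O2-C8 distance, the charge on C8 and the charge on C5, all at the transition state. I take that as the finding for those three and move on. The charge on O2 comes next. The charge on O2 at the transition state of the isopropoxy member, -0.45 e, is more negative than that at the transition state of the methyl member, -0.41 e.

Now the other new bond. C7 stands two bonds from C1. C7-C5 at the transition state of the methyl member, 2.24 Å, is longer than that bond at the transition state of the isopropoxy member, 2.20 Å. C7 itself carries a charge of 0.44 e on C7 at the transition state of the isopropoxy member and a charge of 0.46 e on C7 at the transition state of the methyl member.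

How evenly do the two new bonds come in? At the transition state of the isopropoxy member, C7-C5 and O2-C8 are about equally far along, and at the transition state of the methyl member, C7-C5 and O2-C8 are about equally far along. I place each transition state on the path next. The transition state is early in both members.

Where does each reaction end? The reaction energy in electronic energy between the separate, relaxed molecules of the two sides at ωB97M-V/def2-TZVP//B3LYP-D3(BJ)/def2-SVP in the gas phase for the isopropoxy member, -47.8 kcal/mol, is higher than that for the methyl member, -61.8 kcal/mol.

One pair of barriers remains. The barrier in electronic energy above the separated molecules at B3LYP-D3(BJ)/def2-SVP in the gas phase for the isopropoxy member, 17.0 kcal/mol, is higher than that for the methyl member, 13.8 kcal/mol.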